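In the reaction as drawn, a substituted benzene ring sits on the nitrile carbon of one reactant and a methyl group on an alkene carbon of the other: `CC(=O)Oc1cccc([C:5]#[N+:4][S-:9])c1.C[CH:3]=[CH2:7]>>CC(=O)Oc1cccc([C:5]2=[N:4][S:9][CH2:7][C@@H:3]2C)c1`. The step drawn here, read from left to right, is a 1,3-dipolar cycloaddition of a nitrile sulfide to an alkene.

The nitrile sulfide holds a chain of three atoms: C5, N4 and S9. C5 is triple-bonded to N4, which carries a formal positive charge, and S9, bonded to N4, carries a formal negative charge. C5 bears no hydrogen, and its remaining bond goes to the benzene ring. That ring also carries an acetate ester group, attached through its oxygen atom in the meta position relative to C5, with one ring carbon between the two substituted positions. The ester group lies several bonds away from the reacting atoms and is unchanged in the product.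

The other reactant is propene, whose double bond joins C3 and C7. C3 bears the methyl group and one hydrogen, while C7 is a methylene end with two hydrogens. The ends of the three-atom chain are C5 and S9, and the ends of the double bond are C3 and C7. As drawn, C5 pairs with the methyl-bearing carbon C3, and S9 pairs with the methylene end C7. Two bonds form: C5-C3 and S9-C7. C5-N4 drops to a double bond, and C3-C7 drops to a single bond. No atom is lost, and the product holds every atom of both reactants.

The product has a new five-membered ring containing adjacent nitrogen and sulfur atoms. In it, N4 and S9 carry no formal charge, and C3 is a stereocentre drawn as a single configuration.

Both barriers count from the separated molecules, at B3LYP-D3(BJ)/def2-SVP, with geometries and harmonic frequencies of that level, as ideal gases at 298.15 K and 1 atm each; in this class two molecules meet at the saddle point. From electronic to Gibbs free energy a barrier adds three changes: zero-point energy, thermal enthalpy, and entropy times minus the temperature. 5.4 kcal/mol in electronic energy, 19.0 kcal/mol in free energy: a correction of +13.6 kcal/mol. Two molecules become one unit at the saddle point, so free motion turns into vibration: the entropy term alone comes to +13.1 kcal/mol. Four in five of 491 counted reactions of the class show a correction from +12.2 kcal/mol to +14.8 kcal/mol, median +13.3 kcal/mol; here it lies inside that range. A margin of 1.5 kcal/mol around the electronic barrier plus 13.3 kcal/mol took in at least four in five of these reactions: keep it for a further reaction. For this reaction the sum is 18.7 kcal/mol, the computed barrier 19.0 kcal/mol: a gap of 0.3 kcal/mol, inside the margin.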